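What can be read off the drawn structures before any energy is known? In both members the first reactant is propene, `C=[CH:1]C`, whose central carbon C1 carries a methyl group, a terminal methylene group and the hydrogen H1. The second reactant is `[H]/N=[CH:5]\[N:7](N)N` in the hydrogen member and `[H]/N=[C:5](/C)[N:7](N)N` in the methyl member. Its imine carbon C5 is bonded to N7, and N7 carries two amino groups. The whole exchange for the hydrogen member is `C=[CH:1]C.[H]/N=[CH:5]\[N:7](N)N>>[H]/N=[CH:5]\[C:1](=C)C.N[NH:7]N`. C1-C5 forms and H1-N7 forms. C1-H1 breaks and N7-C5 breaks. The reacting atoms make a ring of four atoms at the transition state. The one group that is changed sits on C5, an atom that takes on one bond and gives up another.

What would a reader without numbers say? The forecaster reasoned that a methyl group on C5 would donate toward the imine double bond. It reasoned that C5 would then accept the electron density of C1 less willingly. The forecaster pictured the methyl group pressing against the groups on C1 and against the bridging hydrogen in the tight ring. The forecaster expected the hydrogen member to reach its transition state more easily, by a clear margin.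

Before any energy is named its convention has to be known: the level is B3LYP-D3/TZVP in the gas phase and the energies are given in electronic energy, unless something else is named; a barrier is counted from the separate reactants, each as the data set optimised it on its own. The energies are the RGD1 data set's own, at B3LYP-D3/TZVP; the set assigned each saddle point to its reaction with a trained classifier and reports no path followed from any of them at a DFT level; bond orders and charges are ours, at B3LYP-D3(BJ)/def2-SVP on the data set's geometries. On which member has which barrier: the blind forecast that the hydrogen member would have the lower barrier does not hold: the barrier in electronic energy at B3LYP-D3/TZVP in the gas phase (above the separate reactants, each as the data set optimised it on its own) for the hydrogen member, 76.1 kcal/mol, is higher than that for the methyl member, 75.0 kcal/mol. As for the size of the gap, the blind forecast of 3.0 kcal/mol for the gap by which the hydrogen member would lie below the other, both barriers taken in electronic energy at B3LYP-D3/TZVP in the gas phase (above the separate reactants, each as the data set optimised it on its own), came out 4.1 kcal/mol too large. Read from one member to the other, the barrier in electronic energy at B3LYP-D3/TZVP in the gas phase (above the separate reactants, each as the data set optimised it on its own) of the methyl member lies 1.1 kcal/mol below that of the hydrogen member.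

What do the two saddle points look like, bond by bond? A measure is needed: bond orders are Wiberg bond orders in the IAO basis, at B3LYP-D3(BJ)/def2-SVP on the data set's geometries. The changed group stands on C5, and the new carbon-carbon bond is the one to ask about at once: the share of its change in bond order that C1-C5 has made at the transition state of the hydrogen member, 28%, and the share of its change in bond order that C5-C1 has made at the transition state of the methyl member, 27%, are about the same. The other bond at C5 is the one to nitrogen: the share of its change in bond order that N7-C5 has made at the transition state of the hydrogen member, 32%, and that at the transition state of the methyl member, 34%, are about the same. Then the two bonds to the hydrogen: the share of its change in bond order that C1-H1 has made at the transition state of the hydrogen member, 79%, and that at the transition state of the methyl member, 80%, are about the same, and the share of its change in bond order that H1-N7 has made at the transition state of the hydrogen member, 69%, and the share of its change in bond order that N7-H1 has made at the transition state of the methyl member, 70%, are about the same.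

How do the bonds stand against one another inside each member? In the hydrogen member, C1-H1 is further along than C1-C5 at the transition state of the hydrogen member, and H1-N7 is further along than N7-C5 at the transition state of the hydrogen member. The two bonds at C5 can be set side by side as well: N7-C5 and C1-C5 are about equally far along at the transition state of the hydrogen member. In the methyl member, at the transition state of the methyl member, C5-C1 is less advanced than C1-H1, and at the transition state of the methyl member, N7-H1 is further along than N7-C5.

How evenly do the four bonds change? The synchronicity at the transition state of the hydrogen member, 0.72, and that at the transition state of the methyl member, 0.72, are about the same. On the average over all four, the mean share of their change in bond order that the four forming and breaking bonds have made at the transition state of the hydrogen member, 52%, and that at the transition state of the methyl member, 53%, are about the same, and the transition state is central in both members. What remains to be known is the energy of the product side, and here the reaction energy in electronic energy at B3LYP-D3/TZVP in the gas phase (between the molecules of the two sides, each as the data set optimised it on its own) for the hydrogen member, 1.8 kcal/mol, and that for the methyl member, 2.1 kcal/mol, are about the same.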